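Question: from the drawn structures alone, how high is the barrier of `C[C:2](C)([CH:1]=O)[CH2:8][CH3:7]>>C[C:2](C)=[CH2:8].O=[CH:1][CH3:7]`, how long are the changing bonds at its saddle point, and where between the two sides does that saddle point lie?

The forecaster could see the structures, the bonds that change, the level and the medium; it saw no number of the calculation. The structures say this much. In the reactant `C[C:2](C)([CH:1]=O)[CH2:8][CH3:7]` the quaternary carbon C2 carries two methyl groups, the formyl carbon C1 and the methylene carbon C8, and C8 carries the methyl carbon C7. The products are `C[C:2](C)=[CH2:8]` and `O=[CH:1][CH3:7]`. Between the two pictures C7-C1 forms, C2-C1 breaks, C8-C7 breaks, and C2-C8 rises to a double bond. The four reacting atoms make a ring of four at the transition state.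

The forecaster reasoned that handing a carbon rather than a hydrogen round a ring of four atoms is geometrically awkward. It reasoned that the methyl carbon could not keep good overlap with both of its partners at once, and that the orbital phases of such a cyclic shift would not favour a closed-shell saddle point. The forecaster expected the two methyl groups and the aldehyde oxygen to help only slightly. The barrier should therefore be very high. The forecaster argued that trading a sigma bond for a pi bond while one molecule splits into two should cost energy, so the transition state should lie toward the products and was guessed to be late. It expected both breaking bonds to be stretched and the new bond still long. The forecaster thought that the migrating carbon would have to be close to both partners, so the forming distance should be the slightly shorter of the two.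

Now the calculation, geometry before energy. The saddle point shows 1.95 Å for C7-C1 and 1.73 Å for C2-C1 and 2.28 Å for C8-C7 at the transition state. For what comes next, the bond orders are of Wiberg's kind, in the IAO basis and the charges are IAO charges, at B3LYP-D3(BJ)/def2-SVP on the data set's geometries. The calculation gives a bond order of 0.52 for C7-C1 at the transition state, a bond order of 0.61 for C2-C1 and a bond order of 0.29 for C8-C7. On the two bonds to the methyl carbon: at the transition state, C8-C7 is further along than C7-C1. On the share of change overall: on average the three forming and breaking bonds stand at 53% of their change in bond order at the transition state. The ring of four has a synchronicity of 0.82 at the transition state.

On the energies, what follows is electronic energy at B3LYP-D3/TZVP in the gas phase wherever nothing else is named, with each barrier counted from the reactant as the data set optimised it on its own. The RGD1 data set gives the energies, at B3LYP-D3/TZVP; ours, on the set's geometries, are the bond orders and charges, at B3LYP-D3(BJ)/def2-SVP; the set assigned the saddle point to this reaction with a trained classifier, and it reports no path followed from it at a DFT level. The calculation gives a barrier in electronic energy at B3LYP-D3/TZVP in the gas phase (above the reactant as the data set optimised it on its own) that comes to 88.1 kcal/mol. For the balance of the two sides it gives a reaction energy in electronic energy at B3LYP-D3/TZVP in the gas phase (between the molecules of the two sides, each as the data set optimised it on its own) that comes to 18.5 kcal/mol. For the back reaction it gives a reverse barrier of 69.6 kcal/mol in electronic energy at B3LYP-D3/TZVP in the gas phase (above the separate products, each as the data set optimised it on its own).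

The verdicts, item by item. On the barrier: the blind forecast of 78.0 kcal/mol for the barrier in electronic energy at B3LYP-D3/TZVP in the gas phase (above the reactant as the data set optimised it on its own) came out 10.1 kcal/mol too low. On the position of the saddle point: the blind forecast that the transition state would be late does not hold: the saddle point is central. On the forming bond: the blind forecast of 2.05 Å for C7-C1 at the transition state came out 0.10 Å too long, which counts as a hit. On the breaking bond to the methyl carbon: the forecast of 2.15 Å for C8-C7 came out 0.13 Å too short, which counts as a hit.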